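`C[CH:9]([CH3:3])[CH2:1][N:8](N)[N:5]=[O:2]`

Let me list the bonds, then worry about energies. O2-H3 forms. C3-H3 breaks. C9-C1 breaks. That is the whole skeleton of the change, and I want to see it in the structure.

The starting molecule is `C[CH:9]([CH3:3])[CH2:1][N:8](N)[N:5]=[O:2]`. C1 is a methylene group bonded to N8. N8 carries an amino group and also N5, and N5 is double-bonded to O2. On the other side C1 is bonded to C9, and C9 holds two methyl groups. One of them is C3, and H3 is one of its hydrogens.

Now I move H3. It leaves C3 and lands on O2. C9-C1 is lost in the same step, so the molecule falls into two fragments. One is propene, `C[CH:9]=[CH2:3]`, where C9-C3 rises to a double bond. The other is `N/[N+:8](=[N:5]/[OH:2])[CH2-:1]`. As drawn, it has a positive formal charge on N8 and a negative one on C1, and N8 is now double-bonded to N5. O2 holds the former H3 and is singly bonded to N5, so N5-O2 drops to a single bond.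

I trace the reacting atoms at the saddle point: H3, C3, C9, C1, N8, N5, O2, and back to H3. That is a ring of seven atoms.

The product is drawn with separated charges, and two bonds are given up for one new one plus a double bond. How high is the climb? And how much does the number move when the functional and basis set change while the structures stay as optimised?

I need a convention to begin with: barriers are counted from the minimum at the reactant end of the path; unless something else is named they are given in electronic energy, in the gas phase, at B3LYP-D3(BJ)/def2-SVP.

For the reference, the calculation gives an 83.6 kcal/mol barrier in electronic energy above the minimum at the reactant end of the path at B3LYP-D3(BJ)/def2-SVP in the gas phase. The two ends of the path are separated by a reaction energy of 52.0 kcal/mol in electronic energy between the minima at the two ends of the path at B3LYP-D3(BJ)/def2-SVP in the gas phase.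

Next I take away the dispersion term and keep functional and basis set. The calculation then gives an 84.0 kcal/mol barrier in electronic energy above the minimum at the reactant end of the path at B3LYP/def2-SVP//B3LYP-D3(BJ)/def2-SVP in the gas phase. Against the reference, going from B3LYP-D3(BJ)/def2-SVP to B3LYP/def2-SVP//B3LYP-D3(BJ)/def2-SVP, in electronic energy in the gas phase, moves the barrier, counted from the minimum at the reactant end of the path, by 0.5 kcal/mol, which counts as about the same. The reaction comes out with a reaction energy of 49.2 kcal/mol in electronic energy between the minima at the two ends of the path at B3LYP/def2-SVP//B3LYP-D3(BJ)/def2-SVP in the gas phase.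

Now another functional, with another basis set. The calculation gives an 88.4 kcal/mol barrier in electronic energy above the minimum at the reactant end of the path at M06-2X/def2-TZVP//B3LYP-D3(BJ)/def2-SVP in the gas phase. Set beside the reference, going from B3LYP-D3(BJ)/def2-SVP to M06-2X/def2-TZVP//B3LYP-D3(BJ)/def2-SVP, in electronic energy in the gas phase, raises the barrier, counted from the minimum at the reactant end of the path, by 4.8 kcal/mol. Here the calculation gives a reaction energy of 50.3 kcal/mol in electronic energy between the minima at the two ends of the path at M06-2X/def2-TZVP//B3LYP-D3(BJ)/def2-SVP in the gas phase.

One functional remains, in that same second basis set. The calculation gives a 91.0 kcal/mol barrier in electronic energy above the minimum at the reactant end of the path at ωB97M-V/def2-TZVP//B3LYP-D3(BJ)/def2-SVP in the gas phase. It also gives a reaction energy of 52.5 kcal/mol in electronic energy between the minima at the two ends of the path at ωB97M-V/def2-TZVP//B3LYP-D3(BJ)/def2-SVP in the gas phase. As for the shift, going from B3LYP-D3(BJ)/def2-SVP to ωB97M-V/def2-TZVP//B3LYP-D3(BJ)/def2-SVP, in electronic energy in the gas phase, raises the barrier, counted from the minimum at the reactant end of the path, by 7.4 kcal/mol.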